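Take the reaction as drawn, `CC(C)[C:2](C)=[CH2:1].C[C:4](=[O:7])[O:6][OH:5]>>CC(C)[C@@:2]1(C)[CH2:1][O:5]1.C[C:4]([OH:7])=[O:6]`, and ask which groups sit on the atoms that react. On the left you have an alkene with a methylene end, C1, and a substituted carbon, C2. What does C2 carry? A methyl group and an isopropyl group, while C1 carries two hydrogens. The second molecule is peracetic acid. Its C4 bears a methyl group, a doubly bonded oxygen, O7, and a singly bonded oxygen, O6. O6 is joined to O5, the end of the chain, and O5 holds the hydrogen H5.

Which oxygen goes over to the alkene? Read the right-hand side and you find O5 bonded to both C1 and C2, in a three-membered ring of two carbons and one oxygen. So C1-O5 forms, C2-O5 forms, and the C1-C2 double bond drops to a single bond. C2 now carries four different groups: the methyl group, the isopropyl group, C1 and O5. O5 can reach that ring only by parting from the acid, so O5-O6 breaks. Does O6 travel with it? No, O6 stays on C4.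

And H5, where does it go? O5-H5 breaks and H5-O7 forms, so the hydrogen ends up on the oxygen that was doubly bonded. Now look at C4. C4-O7 drops to a single bond and O6-C4 rises to a double bond, and you have acetic acid, with O6 and O7 in exchanged roles. Count it up, and you see three bonds form and two break, all in this one step, with one saddle point between the two partners and the two products.

What does that step cost? Energies are electronic, at B3LYP-D3(BJ)/def2-SVP; the barrier is counted from the complex of the two partners; each number in a solvent rests on single points at the gas-phase geometries and is set against the gas phase; 0.5 kcal/mol or less counts as about the same. The calculation finds a barrier of 17.0 kcal/mol in the gas phase for this step. Acetonitrile lowers the barrier by 3.4 kcal/mol in the conductor-like model and lowers it by 2.3 kcal/mol in SMD. Toluene lowers the barrier by 1.8 kcal/mol in the conductor-like model and lowers it by 1.1 kcal/mol in SMD. In the conductor-like model the barrier comes out 1.6 kcal/mol lower in acetonitrile than in toluene. By charge is meant the IAO charge. The named atoms are C1 and C2 of the alkene and C4, O5, O6, O7 and H5 of the acid, and the bonds that change at them are C1-O5, C2-O5, H5-O7, O5-H5, O5-O6, O6-C4, C1-C2 and C4-O7. Signs aside, the named atoms bear 0.26 e more charge at the transition state than at the reactant end of the path. Take 100 steps computed alike whose named atoms bear over 0.10 e more charge, signs aside, at the transition state: acetonitrile in the conductor-like model lowers the barrier in 71 of them, leaves it about the same in 20 and raises it in 9; this step is among the 71 with the lower barrier; in SMD acetonitrile lowers this step's barrier.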